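`CC(=O)[N-:5][N+:4](C)=[CH2:9].COC[C:1]#[CH:8]`

We begin with the bonds that have to change. Two new bonds form in this reaction, one from C9 and one from N5, and both reach into the triple bond between C1 and C8. C9-N4 drops to a single bond. C1-C8 is drawn triple in the starting alkyne and double in the ring. Let us put the partners on the board. Here is `CC(=O)[N-:5][N+:4](C)=[CH2:9]`: N5 carries the acetyl group, N4 carries a methyl group, and C9 is the methylene end on N4. Beside it we write `COC[C:1]#[CH:8]`, where C1 carries the methoxymethyl group and C8 carries a hydrogen.

Now the fork. There are two ways to pair these four atoms. On the substituted carbon at nitrogen path, C9-C8 forms and N5-C1 forms, as in `CC(=O)[N-:5][N+:4](C)=[CH2:9].COC[C:1]#[CH:8]>>COC[C:1]1=[CH:8][CH2:9][N:4](C)[N:5]1C(C)=O`. On the substituted carbon at carbon path, C9-C1 forms and N5-C8 forms, as in `CC(=O)[N-:5][N+:4](C)=[CH2:9].COC[C:1]#[CH:8]>>COC[C:1]1=[CH:8][N:5](C(C)=O)[N:4](C)[CH2:9]1`. Each product, as drawn, has a five-membered ring. In `COCC1=CCN(C)N1C(C)=O` the carbon with the methoxymethyl group is bonded to the acetylated nitrogen, and in `COCC1=CN(C(C)=O)N(C)C1` it is bonded to the methylene carbon. That leaves us three questions for the calculation. How high is the barrier on each path? Which path has the lower barrier, and by what gap? And what differs between the two transition states?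

We take the saddle points next, and we need a convention for what we read there: the charges are IAO charges and the bond orders are of Wiberg's kind, in the IAO basis, at B3LYP-D3(BJ)/def2-SVP. The transition state is early in both paths. Setting the two paths side by side, the two paths are about the same in the mean share of their change in bond order that the two forming bonds have made, the charge on N5 and the synchronicity, all at the transition state. Let us look at C8 and C1, the two carbons whose partners are exchanged between the paths. We read a charge of -0.26 e on C8 at the transition state of the substituted carbon at nitrogen path and a charge of 0.00 e on C1. For the other pairing we read a charge of -0.20 e on C8 at the transition state of the substituted carbon at carbon path and a charge of -0.09 e on C1.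

With the charges on the board we move to energies. For these, the level is ωB97M-V/def2-TZVP//B3LYP-D3(BJ)/def2-SVP in the gas phase and the energies are given in electronic energy, unless something else is named; a barrier is counted from the separated molecules. The products are a good place to begin: how far does each path fall from the starting pair? The reaction energy in electronic energy between the separate, relaxed molecules of the two sides at ωB97M-V/def2-TZVP//B3LYP-D3(BJ)/def2-SVP in the gas phase on the substituted carbon at nitrogen path, -65.1 kcal/mol, and that on the substituted carbon at carbon path, -65.4 kcal/mol, are about the same. Then comes the question we put up at the start, the height of the two transition states. From the substituted carbon at nitrogen path to the substituted carbon at carbon path the barrier in electronic energy above the separated molecules at ωB97M-V/def2-TZVP//B3LYP-D3(BJ)/def2-SVP in the gas phase goes down by 2.3 kcal/mol, from 11.8 kcal/mol to 9.5 kcal/mol. With that gap on the board, the substituted carbon at carbon path is favoured over the substituted carbon at nitrogen path, of the paths computed. The geometries come with barriers of their own, and we write them alongside: the barrier in electronic energy above the separated molecules at B3LYP-D3(BJ)/def2-SVP in the gas phase on the substituted carbon at nitrogen path, 6.6 kcal/mol, is higher than that on the substituted carbon at carbon path, 5.5 kcal/mol.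

Back to the two saddle points, and to C9, the methylene end that takes a new bond on each path. Its charge stands in both columns of the board. The charge on C9 at the transition state of the substituted carbon at carbon path, -0.18 e, is more negative than that at the transition state of the substituted carbon at nitrogen path, -0.14 e. Does the charge on C9 at the transition state go along with the barrier here? In this pair the lower barrier in electronic energy above the separated molecules at ωB97M-V/def2-TZVP//B3LYP-D3(BJ)/def2-SVP in the gas phase goes with the more negative charge on C9 at the transition state.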